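Start with the groups in `O=c1o[cH:7][cH:1][cH:6][c:2]1Cl.CC(C)(C)[C:9]#[CH:8]>>CC(C)(C)[C:9]1=[CH:8][C@@H:7]2OC(=O)[C@@:2]1(Cl)[CH:6]=[CH:1]2`. In the ring compound `O=c1o[cH:7][cH:1][cH:6][c:2]1Cl`, C2 carries the chlorine and stands next to the lactone carbonyl carbon, and C7 carries a hydrogen and stands next to the ring oxygen. Between these two ring carbons lie C6 and C1, each with one hydrogen. The ring has six atoms: the carbonyl carbon, the ring oxygen and the four carbons just named. In the alkyne `CC(C)(C)[C:9]#[CH:8]`, C9 carries the tert-butyl group and C8 carries a hydrogen. The ring compound reacts at C2 and C7, the two ends of its four-carbon stretch, and the alkyne reacts at both of its carbons.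

The product `CC(C)(C)[C:9]1=[CH:8][C@@H:7]2OC(=O)[C@@:2]1(Cl)[CH:6]=[CH:1]2` shows how these ends pair up. C9, with the tert-butyl group, is bonded to C2, with the chlorine, and C8 is bonded to C7, next to the oxygen. C2-C9 forms and C7-C8 forms in the same step. Written with localised double bonds, the ring compound has them at C2-C6 and C1-C7; those two drop to single bonds, and C6-C1 rises to a double bond. The triple bond C9-C8 ends up as a double bond. Nothing leaves: every atom of both starting compounds is in the product, with the chlorine still on C2 and the lactone group still whole. The product has three two-atom bridges between C2 and C7: the carbonyl carbon with the ring oxygen, C6 with C1, and C9 with C8. C2 and C7 each now carry four different groups.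

How high is the saddle point on the way there? Energies are electronic, at B3LYP-D3(BJ)/def2-SVP; the barrier is counted from the complex of the two partners; each number in a solvent rests on single points at the gas-phase geometries and is set against the gas phase; 0.5 kcal/mol or less counts as about the same. The saddle point in question lies on the path that joins C2 to C9 and C7 to C8. The calculation gives this step a barrier of 25.3 kcal/mol in the gas phase. In the conductor-like model acetonitrile leaves the barrier unchanged to the tenth of a kcal/mol and toluene leaves it unchanged to the tenth of a kcal/mol: both count as about the same as in the gas phase. In SMD acetonitrile lowers the barrier by 0.1 kcal/mol and toluene lowers it by 0.4 kcal/mol: both count as about the same as in the gas phase. For each solvent the two continuum models, the conductor-like one and SMD, give barriers within 0.5 kcal/mol of each other. The charges are IAO charges. The labelled atoms are the ring carbons C1, C2, C6 and C7 and the alkyne carbons C8 and C9, and at them C2-C9 and C7-C8 form, C2-C6 and C1-C7 drop to single bonds, C6-C1 rises to a double bond and the triple bond C9-C8 becomes a double bond. At the transition state the labelled atoms bear about as much charge, signs aside, as at the reactant end of the path. Take 100 steps computed alike whose labelled atoms bear about as much charge, signs aside, at the transition state: acetonitrile in the conductor-like model lowers the barrier in 51 of them, leaves it about the same in 33 and raises it in 16; this step is among the 33 with about the same barrier; in SMD acetonitrile leaves this step's barrier about the same.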